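The question: in the step `COC(=O)[C:5]1=[CH:9][C@H:8]2C[C@](C)(Br)[C@@H:7]1[O:6][C:4]2=O>>COC(=O)[C:5]1=[CH:7][C@@](C)(Br)C[CH:8]=[CH:9]1.O=[C:4]=[O:6]`, what are the molecules on each side, and which bonds between the labelled atoms are new and which are gone? C7 carries one hydrogen and the lactone oxygen O6, and stands next to the ring carbon that bears a methyl group and a bromine atom; C8 carries one hydrogen and the lactone carbonyl carbon C4, and stands next to a methylene group; C5, bonded to C7, carries the methyl ester group and a double bond to C9, which bears one hydrogen and is bonded to C8. As drawn, from left to right, this step is a retro-Diels-Alder loss of carbon dioxide from the bicyclic adduct of a 2-pyrone and an alkene. The left side is one molecule, a bicyclic lactone with C7 and C8 as its bridgeheads, and the lactone bridge runs from C7 through O6 and C4 to C8. The carbocycle of this molecule has six ring atoms. The right side holds two molecules. One is carbon dioxide, with C4 as its carbon, and O6 and the former carbonyl oxygen of the lactone as its oxygens. The other is a cyclohexadiene with six ring atoms. The four carbons C7, C5, C9 and C8 form its diene chain in that order, with the ester group on the inner carbon C5, and the bromine-bearing carbon and the methylene group joining the ends C7 and C8. Two bonds break, C8-C4 and C7-O6. No pair of atoms unbonded on the left is bonded on the right. C8-C9, C5-C7 and O6-C4 each rise to a double bond, and C9-C5 drops to a single bond. A reaction energy is the difference between the separate, relaxed molecules of the two sides; the geometries come from B3LYP-D3(BJ)/def2-SVP and stay the same at both levels; the energies are electronic, in the gas phase. The reaction energy of this step is -13.5 kcal/mol at B3LYP/def2-SVP, -6.8 kcal/mol at B3LYP-D3(BJ)/def2-SVP; that is a shift of +6.7 kcal/mol. Among the 384 steps counted for this class, the shift has its median at +6.2 kcal/mol; +5.5 kcal/mol to +7.2 kcal/mol holds eight of ten; this step, one of those counted, lies inside that span. Given a further step of the class, its reaction energy at B3LYP/def2-SVP plus 6.2 kcal/mol stands for the one at B3LYP-D3(BJ)/def2-SVP; 1.0 kcal/mol is the margin (how far that span reaches from its median); it is the shift's spread that the margin measures: how near either level comes to the true value is another matter. On this step: -13.5 kcal/mol plus 6.2 kcal/mol gives -7.3 kcal/mol; the value computed at B3LYP-D3(BJ)/def2-SVP is -6.8 kcal/mol; the difference, 0.5 kcal/mol, is inside the margin.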